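In this case the drawn structures already say which groups stand at the reacting atoms: `[CH:4]#[N+:2][S-:6].CC(C)(C)C(=O)[CH:7]=[CH2:1]>>CC(C)(C)C(=O)[C@H:7]1[CH:4]=[N:2][S:6][CH2:1]1`. One partner, `[CH:4]#[N+:2][S-:6]`, is a chain of three heavy atoms. C4 at one end carries a single hydrogen and is triply bonded to N2; N2 bears the formal positive charge; S6, at the other end, bears the formal negative charge and carries no further substituent. The other partner, `[CH2:1]=[CH:7]C(=O)C(C)(C)C`, is an alkene whose double bond runs from C7 to C1. C1 is a methylene end with two hydrogens. C7 carries one hydrogen and the carbonyl carbon of a ketone, and that carbonyl carbon carries a tert-butyl group on its other side. The ketone therefore stands directly on one reacting carbon, and the methylene end carries no substituent.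

The bond changes can be read from the same drawings. Two bonds form in the same step: C4-C7 joins the hydrogen-bearing end of the chain to the carbon that holds the ketone, and S6-C1 joins sulfur to the methylene end. C7-C1 drops to a single bond. C4, triply bonded to N2 in the reactant, is doubly bonded to N2 in the product, and the formal charges of the chain are gone from the drawing. The product `CC(C)(C)C(=O)[C@H:7]1[CH:4]=[N:2][S:6][CH2:1]1` has a five-membered ring of C7, C4, N2, S6 and C1, and the sulfur-nitrogen bond of the chain stays in that ring. The ketone stands on C7, a stereocentre as drawn, with C4 on one side of it and C1 on the other. The tert-butyl ketone lies outside the ring. At the saddle point between these structures, the ketone's carbonyl group is s-cis to the reacting C7-C1 double bond.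

Energies are electronic, at B3LYP-D3(BJ)/def2-SVP; the barrier is counted from the complex of the two partners; each number in a solvent rests on single points at the gas-phase geometries and is set against the gas phase; 0.5 kcal/mol or less counts as about the same. The calculation gives this step a barrier of 11.3 kcal/mol in the gas phase. For acetonitrile, the conductor-like model lowers the barrier by 0.5 kcal/mol; SMD lowers it by 1.1 kcal/mol: the first counts as about the same as in the gas phase. For toluene, the conductor-like model lowers the barrier by 0.1 kcal/mol; SMD leaves it unchanged to the tenth of a kcal/mol: both count as about the same as in the gas phase. Between the two solvents in the conductor-like model the barrier differs by 0.4 kcal/mol, which counts as about the same. Charges are IAO charges. The labelled atoms are, as drawn, C4, N2 and S6 of the three-atom chain and C7 and C1 of the alkene: C4-C7 and S6-C1 are the new bonds, C4-N2 is the triple bond that is drawn as a double bond in the product, and C7-C1 drops to a single bond. At the transition state the labelled atoms bear about as much charge, signs aside, as at the reactant end of the path. Of every 100 steps computed alike whose labelled atoms bear about as much charge, signs aside, at the transition state, acetonitrile in the conductor-like model lowers the barrier in 48, leaves it about the same in 35 and raises it in 17: this step is one of the 35 with about the same barrier; in SMD acetonitrile lowers this step's barrier.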